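`C/[C:9]([C:2]#N)=[N:7]/[CH:5]=[CH2:4]`

Before any number is believed, what has to happen to the atoms? C4-C2 forms and C9-C2 breaks. Written out, the step is `C/[C:9]([C:2]#N)=[N:7]/[CH:5]=[CH2:4]>>C[C-:9]=[N+:7]=[CH:5][CH2:4][C:2]#N`. In the reactant `C/[C:9]([C:2]#N)=[N:7]/[CH:5]=[CH2:4]` the cyano carbon C2 sits on C9, the carbon that also carries the methyl group and is doubly bonded to N7. On the other side of N7 stands the vinyl group, C5 and its methylene end C4. In the product `C[C-:9]=[N+:7]=[CH:5][CH2:4][C:2]#N` the cyano group is attached to C4. C5-C4 drops to a single bond, C5-N7 rises to a double bond, and the drawing puts a negative formal charge on C9 and a positive one on N7. The cyano group thus travels from one end of the chain C9, N7, C5, C4 to the other.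

What does such a migration cost, and by what convention is the cost counted? On that point, what follows is electronic energy at B3LYP-D3(BJ)/def2-SVP in the gas phase wherever nothing else is named, with each barrier counted from the minimum at the reactant end of the path. The saddle point and the minima on both sides of it were optimised at B3LYP-D3(BJ)/def2-SVP; every other level named below is a single point on those structures.

A sceptic then wants to know how much of the barrier belongs to the step and how much to the level that was chosen. What does the dispersion term contribute? What does a different level do on the same structures?

Take the dispersion term to begin with: at B3LYP-D3(BJ)/def2-SVP, in electronic energy, the D3(BJ) dispersion term moves the barrier, counted from the minimum at the reactant end of the path, by 0.3 kcal/mol, which counts as about the same.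

Next comes the remaining level: set against B3LYP-D3(BJ)/def2-SVP, ωB97M-V/def2-TZVP//B3LYP-D3(BJ)/def2-SVP raises the barrier, counted from the minimum at the reactant end of the path, by 4.9 kcal/mol, both in electronic energy in the gas phase.

With the shifts stated, how high is the barrier itself in each case? In the calculation, on the geometries optimised at B3LYP-D3(BJ)/def2-SVP, the saddle point's and those of the minima on both sides, the barrier in electronic energy above the minimum at the reactant end of the path in the gas phase comes to 50.7 kcal/mol at B3LYP-D3(BJ)/def2-SVP, 51.1 kcal/mol at B3LYP/def2-SVP and 55.7 kcal/mol at ωB97M-V/def2-TZVP.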